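`O=[C:5]1[C@@H:3]2[C@@H](c3cccs3)C[C@@H:9]([CH:2]=[CH:1]2)[O:8]1`

The carbonyl carbon C5 holds its exocyclic oxygen and is bonded to O8 and to C3, so C5 and O8 form a two-atom bridge across a six-membered ring. C3 is bonded to C1, one end of the double bond between C1 and C2, and to the ring carbon that bears the thienyl group. C9 carries O8 and is bonded to C2, the other end of that double bond, and to a methylene group, which links it to the thienyl-bearing carbon. The step is drawn as `O=[C:5]1[C@@H:3]2[C@@H](c3cccs3)C[C@@H:9]([CH:2]=[CH:1]2)[O:8]1>>O=[C:5]=[O:8].c1csc([C@H]2C[CH:9]=[CH:2][CH:1]=[CH:3]2)c1`. The step drawn here, read from left to right, is a retro-Diels-Alder loss of carbon dioxide from the bicyclic adduct of a 2-pyrone and an alkene.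

Two bonds break, C3-C5 and C9-O8, and C5 leaves with both of its oxygens as carbon dioxide. O8-C5 rises to a double bond. In the remaining ring, C3-C1 and C2-C9 each rise to a double bond and C1-C2 drops to a single bond, which gives a diene with the thienyl group on a saturated carbon.

The forecaster reasoned that the two bridge bonds would be inequivalent. The forecaster argued that stretching C9-O8 would be assisted by allylic stabilization developing at C9. The forecaster judged C3-C5 to be less polarized. The carbon-oxygen bond should therefore lengthen first, and the carbon-carbon bond should follow. The forecaster pictured a single concerted motion with one transition state. Since the diene and carbon dioxide would be forming as the bicycle opened, the transition state should sit roughly midway. The forecaster reasoned that the step would create only a diene, and it judged the barrier on that ground.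

The path itself comes next. Unless the sentence names something else, read every energy as electronic energy at B3LYP-D3(BJ)/def2-SVP in the gas phase and every barrier as measured from the minimum at the reactant end of the path. The bond orders are of Wiberg's kind, in the IAO basis. The atoms to watch are C3 and C5 at one bond, C9 and O8 at the other. The point at 4% of the stretch of the path in which the bonds change has an electronic energy at B3LYP-D3(BJ)/def2-SVP in the gas phase of 8.6 kcal/mol above the minimum at the reactant end of the path, with 1.53 Å for C3-C5 (bond order 0.92), 1.65 Å for C9-O8 (0.79).

Where does the transition state lie? The transition state is reached at 52% of the stretch of the path in which the bonds change. The blind forecast that the transition state would be central holds: the two breaking bonds have made 54% of their change in bond order at the transition state, on average: by that measure (under 40% early, over 60% late) it is central; where it lies on the way, in per cent of the stretch, is another measure.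

What is the height of that saddle point? The climb comes out as a barrier that comes to 38.6 kcal/mol in electronic energy above the minimum at the reactant end of the path at ωB97M-V/def2-TZVP//B3LYP-D3(BJ)/def2-SVP in the gas phase, alongside a barrier that comes to 31.8 kcal/mol in electronic energy above the minimum at the reactant end of the path at B3LYP-D3(BJ)/def2-SVP in the gas phase. The blind forecast of 32.0 kcal/mol for the barrier in electronic energy above the minimum at the reactant end of the path at B3LYP-D3(BJ)/def2-SVP in the gas phase proved 0.2 kcal/mol too high, which counts as a hit.

Do C3-C5 and C9-O8 change in one motion or in sequence? C9-O8 is half changed at 38% of the stretch of the path in which the bonds change, and C3-C5 is half changed at 61% of that stretch. The blind forecast that C9-O8 would change before C3-C5 along the path holds: along the path C3-C5 lags behind C9-O8. For the profile as a whole, the forecast that the path would run in one stage holds: the path runs in one stage.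

C9-O8 and C3-C5 are the bonds to read once more at the edge of the stretch. The point at 100% of the stretch of the path in which the bonds change has an electronic energy at B3LYP-D3(BJ)/def2-SVP in the gas phase of 11.1 kcal/mol above the minimum at the reactant end of the path, with 2.37 Å for C3-C5 (bond order 0.08), 2.55 Å for C9-O8 (0.02). The path goes on beyond the point at 100% of that stretch: the energy there is still 18.1 kcal/mol above the minimum at the product end of the path. The step has a reaction energy of -7.0 kcal/mol in electronic energy between the minima at the two ends of the path at B3LYP-D3(BJ)/def2-SVP in the gas phase.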